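`C/[N:6]=[N+:1](\C)[N-:3]C(=O)C(F)(F)F.C[Se][CH:4]=[CH2:7]`

What does this step do to its bonds, and what barrier belongs to it in two kinds of calculation, set beside the other steps of its class?

A methyl group sits on N6, a second methyl group on N1, and a carbonyl group bearing a trifluoromethyl group on N3 of the azimine `C/[N:6]=[N+:1](\C)[N-:3]C(=O)C(F)(F)F`, whose three nitrogen atoms form an open chain. N1 carries the formal positive charge and N3 the formal negative charge; N6 and N1 are joined by a double bond, N1 and N3 by a single bond. The alkene `C[Se][CH:4]=[CH2:7]` has a selenium atom on C4, and that selenium bears a methyl group; C4 carries one hydrogen, and C7 is a methylene end with two hydrogens. The reaction as drawn is `C/[N:6]=[N+:1](\C)[N-:3]C(=O)C(F)(F)F.C[Se][CH:4]=[CH2:7]>>C[Se][C@H:4]1[N:3](C(=O)C(F)(F)F)[N:1](C)[N:6](C)[CH2:7]1`. The step drawn here, read from left to right, is a 1,3-dipolar cycloaddition of an azimine to an alkene.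

Two bonds form, and each joins an end of the nitrogen chain to a carbon of the alkene. N6-C7 forms between the methyl-bearing end of the chain and the methylene end. N3-C4 forms between the end that bears the carbonyl group and the carbon that bears selenium. The N6-N1 double bond drops to a single bond, and the C7-C4 double bond drops to a single bond. The N1-N3 bond is drawn single on both sides of the reaction. At the saddle point the reacting atoms form a ring of five atoms, and the shape of the transition state is endo. The product `C[Se][C@@H:4]1[CH2:7][N:6](C)[N:1](C)[N:3]1C(=O)C(F)(F)F` holds a new saturated ring of N3, N1, N6, C7 and C4, with the formal charges gone from N1 and N3. C4 now bears the selenium group, one hydrogen and two ring bonds, and it is drawn as a stereocentre of one configuration.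

Gas phase, electronic energies, barriers from the separated molecules; the geometries come from B3LYP-D3(BJ)/def2-SVP. From B3LYP/def2-SVP to B3LYP-D3(BJ)/def2-SVP this step's barrier goes from 13.1 kcal/mol to 2.2 kcal/mol: by -10.9 kcal/mol. Of its class 162 steps are computed alike: for them that move has a median of -10.3 kcal/mol, and eight of ten lie between -11.6 kcal/mol and -8.5 kcal/mol: this step lies inside that span. The barrier at B3LYP/def2-SVP with the class's median added came within 1.8 kcal/mol of the barrier at B3LYP-D3(BJ)/def2-SVP in eight of ten or more of these steps: allow for as much on a next step of the class. This step's own sum, 2.8 kcal/mol, misses its barrier at B3LYP-D3(BJ)/def2-SVP by 0.6 kcal/mol: within the allowance; without the median added the miss is 10.9 kcal/mol; this step is one of the 162 steps counted. B3LYP-D3(BJ)/def2-SVP puts this step's barrier too low: on the same geometries ωB97M-V/def2-TZVP gives 9.6 kcal/mol.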